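`C[N:8]1[C:7](=[O:2])[C:6](=O)[CH:4]=[C:3]1C1OCCO1`

Which bonds change in the step drawn below, between which atoms, and which groups sit at the reacting atoms? A methyl group sits on N8, and a five-membered ring with two oxygen atoms sits on C3, joined through the carbon between those oxygens, in the reaction `C[N:8]1[C:7](=[O:2])[C:6](=O)[CH:4]=[C:3]1C1OCCO1>>C/[N:8]=[C:3](\C1OCCO1)[CH:4]=[C:6]=O.[C-:7]#[O+:2]`. The step drawn here, read from left to right, is a loss of carbon monoxide from a pyrrole-2,3-dione to an imidoylketene. The reactant is a five-membered ring of N8, C7, C6, C4 and C3, in which C7 and C6 are adjacent carbonyl carbons, O2 is the oxygen on C7, C4 bears one hydrogen, and a double bond joins C4 and C3. N8-C7 breaks and C7-C6 breaks, which releases C7 and O2 as carbon monoxide. In that product C7-O2 rises to a triple bond, with a formal negative charge on C7 and a formal positive charge on O2. The other product is an open chain: N8-C3 rises to a double bond, C4-C3 drops to a single bond, and C6-C4 rises to a double bond. C6 is then the central carbon of the ketene, bonded to C4 and to its oxygen. The barriers told here are electronic energies, all at B3LYP-D3(BJ)/def2-SVP; a barrier is counted from the reactant at its lowest located minimum; a solvent model enters by single points alone, on the geometries optimised in the gas phase. For this step a barrier of 44.6 kcal/mol in the gas phase stands beside one of 49.4 kcal/mol in a conductor-like polarizable continuum model of acetonitrile, a shift of +4.8 kcal/mol with the change of medium. In the class as counted, 245 steps, the barrier shifts by a median of +5.1 kcal/mol, in eight of ten steps by +4.0 kcal/mol to +6.0 kcal/mol; this step, itself counted, lies within that span. As for a further step of this class, the class's rule gives that step's barrier in the conductor-like model of acetonitrile as the one in the gas phase plus 5.1 kcal/mol, the margin being 1.1 kcal/mol, the farthest that the span runs from its median; the margin is as wide as the shift scatters in the class and says nothing of a model's accuracy. Taking this step as the case, 44.6 kcal/mol plus 5.1 kcal/mol is 49.7 kcal/mol, and the calculation in the conductor-like model of acetonitrile has 49.4 kcal/mol, so that 0.3 kcal/mol lies between the two, inside the margin; with nothing added the gap would be 4.8 kcal/mol.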